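What exactly is meant by the barrier of this step, and how high is it?

Begin with the drawing: `COC(=O)[C:6]([CH2:8][C@@H:3](OC)[CH:1]=[CH2:7])=[CH2:5]>>COC(=O)[C:6](=[CH2:8])[CH2:5][CH2:7]/[CH:1]=[CH:3]\OC`. A methoxy group sits on C3, which also carries the vinyl group made of C1 and C7. An ester group sits on C6, which is bonded to C8 and C5. The step drawn here, read from left to right, is a Cope rearrangement. C7-C5 forms and C3-C8 breaks. C1-C3 rises to a double bond, and C8-C6 rises to a double bond. C7-C1 drops to a single bond, and C6-C5 drops to a single bond. At the saddle point the reacting atoms form a ring of six atoms, in the shape of a boat.

The forecaster thought that a boat arrangement would suffer from repulsion between C1 and C6. It reasoned that the methoxy group should ease the breaking of C3-C8 by lending an oxygen lone pair. The forecaster argued that the ester group on C6 would stabilise the delocalised transition state. Both groups were expected to bring the barrier down from that of an unsubstituted boat. The forecaster reasoned that trading the terminal alkene for a more substituted one conjugated with oxygen would make the step downhill. It thought that the cis arrangement on the new double bond would cost a little.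

Now to the number, which needs a convention: energies are given in electronic energy at ωB97M-V/def2-TZVP//B3LYP-D3(BJ)/def2-SVP in the gas phase and a barrier is counted from the reactant at its lowest located minimum, unless something else is named. The calculation gives the step a barrier of 44.3 kcal/mol above the reactant at its lowest located minimum, in electronic energy at ωB97M-V/def2-TZVP//B3LYP-D3(BJ)/def2-SVP in the gas phase. On the height of this climb, the blind forecast of 36.0 kcal/mol for the barrier in electronic energy above the reactant at its lowest located minimum at ωB97M-V/def2-TZVP//B3LYP-D3(BJ)/def2-SVP in the gas phase lies 8.3 kcal/mol under the calculated value.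

Your question has a second side: where does the count start? The minimum at the reactant end of the path offers another zero, and counted from it the step has a barrier of 42.9 kcal/mol above the minimum at the reactant end of the path, in electronic energy at ωB97M-V/def2-TZVP//B3LYP-D3(BJ)/def2-SVP in the gas phase.

What about the level of theory? Keep the geometries and vary the level alone. The barrier in electronic energy above the reactant at its lowest located minimum in the gas phase, always with the saddle point and the minima on both sides as optimised at B3LYP-D3(BJ)/def2-SVP, comes to 36.5 kcal/mol at B3LYP-D3(BJ)/def2-SVP, 36.1 kcal/mol at B3LYP-D3(BJ)/def2-TZVP, 41.8 kcal/mol at M06-2X/6-311+G(d,p), 38.2 kcal/mol at PBE0-D3(BJ)/def2-TZVP and 44.3 kcal/mol at ωB97M-V/def2-TZVP. Against the level of the geometries, the shifts come one by one. From B3LYP-D3(BJ)/def2-SVP to B3LYP-D3(BJ)/def2-TZVP//B3LYP-D3(BJ)/def2-SVP the barrier, counted from the reactant at its lowest located minimum, moves by 0.4 kcal/mol: the two values count as about the same; both barriers are in electronic energy in the gas phase. Next, from B3LYP-D3(BJ)/def2-SVP to PBE0-D3(BJ)/def2-TZVP//B3LYP-D3(BJ)/def2-SVP the barrier, counted from the reactant at its lowest located minimum, rises by 1.7 kcal/mol; both barriers are in electronic energy in the gas phase. Then, from B3LYP-D3(BJ)/def2-SVP to M06-2X/6-311+G(d,p)//B3LYP-D3(BJ)/def2-SVP the barrier, counted from the reactant at its lowest located minimum, rises by 5.3 kcal/mol; both barriers are in electronic energy in the gas phase.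

Last, see where the step leads. The path ends with a reaction energy of -2.2 kcal/mol between the minima at the two ends of the path, in electronic energy at ωB97M-V/def2-TZVP//B3LYP-D3(BJ)/def2-SVP in the gas phase. The level of the geometries gives a reaction energy of -2.8 kcal/mol between the minima at the two ends of the path, in electronic energy at B3LYP-D3(BJ)/def2-SVP in the gas phase. A further figure is a reaction energy of -1.1 kcal/mol between the reactant and the product, each at its lowest located minimum, in electronic energy at ωB97M-V/def2-TZVP//B3LYP-D3(BJ)/def2-SVP in the gas phase. The blind forecast of -6.0 kcal/mol for the reaction energy in electronic energy between the reactant and the product, each at its lowest located minimum at ωB97M-V/def2-TZVP//B3LYP-D3(BJ)/def2-SVP in the gas phase lies 4.9 kcal/mol under the calculated value.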